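The bonds to be made and broken can be read straight off the atom labels in `C[O:7][C@H:2](O)[CH2:5][OH:4]>>C[O:7][CH2:5][CH:2](O)[OH:4]`. Sorted by what happens to the bonds, this step stands with steps that start from one molecule, from two public data sets, recomputed alike, in which likewise two carbon-oxygen bonds form and two carbon-oxygen bonds break. The sorting looks at the changing bonds and at which of them share an atom, at nothing beyond in the molecule; the members hold up to 9 non-hydrogen atoms.

Two oxygens change places between the neighbouring carbons C2 and C5. C2-O4 forms and C5-O4 breaks: the hydroxyl oxygen O4 passes from C5 to C2. C5-O7 forms and C2-O7 breaks: the methoxy oxygen O7 passes from C2 to C5. The starting material is a small molecule with a two-carbon backbone, a hemiacetal at one end and a primary alcohol at the other. C2 is the hemiacetal carbon: it carries one hydrogen, a free hydroxyl group and the methoxy group through O7, and it is drawn as a stereocentre. C5 is a methylene carbon carrying the hydroxyl group of O4. O7 holds the methyl group, and O4 holds its hydrogen. The molecule is neutral as drawn, and no reagent or catalyst appears in the scheme. At the saddle point the reacting atoms C2, O4, C5 and O7 form a ring of four atoms. New in the product are a methyl ether at C5, through O7, and a second hydroxyl group at C2, which now bears two hydroxyl groups and one hydrogen and is no longer a stereocentre.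

Electronic energies in the gas phase, barriers from the minimum at the reactant end of the path; both levels on geometries from B3LYP-D3(BJ)/def2-SVP. From B3LYP-D3(BJ)/def2-SVP to ωB97M-V/def2-TZVP this step's barrier goes from 82.7 kcal/mol to 85.2 kcal/mol: by +2.5 kcal/mol. The class's own record, 127 steps computed alike: a median move of +3.4 kcal/mol, eight of ten from +0.9 kcal/mol to +5.3 kcal/mol: this step lies inside that span. In eight of ten or more of these steps the class's median, added to the barrier at B3LYP-D3(BJ)/def2-SVP, gave the barrier at ωB97M-V/def2-TZVP to within 2.5 kcal/mol: on a next step of the class computed alike allow for that much. Left as it stands, this step's 82.7 kcal/mol at B3LYP-D3(BJ)/def2-SVP lies 2.5 kcal/mol from its barrier at ωB97M-V/def2-TZVP; the sum with the median, 86.1 kcal/mol, is 0.9 kcal/mol off, within the allowance. This step is itself among the 127 steps counted.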